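Look at the step in front of you: `CS[C:6](=[S:3])[O:4][c:1]1ccccc1-c1ccco1>>CS[C:6]([S:3][c:1]1ccccc1-c1ccco1)=[O:4]`. You have two bonds to deal with: C1-S3 has to be made and C1-O4 has to be broken. As drawn, from left to right, this step is a 1,3 shift of an aryl group from oxygen to sulfur in O-aryl thiono compounds.

What is the reactant? Start at C6, a carbon with three neighbours. C6 carries a double bond to S3, a single bond to O4, and a single bond to the sulfur of a methylthio group. O4 is the bridge to the aromatic part of the molecule, with C6 on one side and C1 on the other. S3 is a terminal atom, bonded to C6 and to nothing else.

And what sits at C1? C1 is a carbon of a six-membered benzene ring, and O4 is its substituent. The ring carbon directly beside C1 bears a furan, a five-membered ring with one oxygen, joined through the carbon next to that oxygen. You therefore have a furan ring ortho to the reacting carbon.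

What is new in the product? C1 now bears S3, and O4 is the terminal atom on C6. O4-C6 rises to a double bond, and C6-S3 drops to a single bond. C6 now carries two sulfur atoms and one oxygen.

Both barriers are electronic energies in the gas phase, counted from the reactant at its lowest located minimum, on geometries from B3LYP-D3(BJ)/def2-SVP. -2.3 kcal/mol: by so much this step's barrier moves from B3LYP-D3(BJ)/def2-SVP, 42.0 kcal/mol, to B3LYP-D3(BJ)/def2-TZVP, 39.7 kcal/mol. The median move among 253 steps of its class computed alike is -2.3 kcal/mol; eight of ten are found in the span from -2.5 kcal/mol to -1.9 kcal/mol: this step lies inside that span. For a next step of this class computed alike, add the class's median to its barrier at B3LYP-D3(BJ)/def2-SVP and allow 0.4 kcal/mol either way for the barrier at B3LYP-D3(BJ)/def2-TZVP: eight of ten or more of the steps counted came within the allowance. Before anything is added, this step's two barriers stand 2.3 kcal/mol apart; counting the median in, the sum is 39.7 kcal/mol, the distance 0.0 kcal/mol: within the allowance. This step is one of the 253 steps counted.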